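`[H]/N=[C:4](\[O:7]N)[CH2:8][N:6]=O`

Let me list the bonds. O7-N6 forms. C8-N6 breaks. C4-O7 breaks. I write the step out as `[H]/N=[C:4](\[O:7]N)[CH2:8][N:6]=O>>N=[C:4]=[CH2:8].N[O:7][N:6]=O` and check each label against it.

The reactant is `[H]/N=[C:4](\[O:7]N)[CH2:8][N:6]=O`. C4 carries the imine nitrogen, O7 and C8. O7 carries an amino group. C8 is a methylene carbon, and N6 of the nitroso group hangs on it. So O7 and N6 are both one atom away from the C8-C4 link.

What happens to the pieces? O7 leaves C4 and takes its amino group along. N6 leaves C8 and takes its oxygen along. The two leaving atoms join each other, and that gives `N[O:7][N:6]=O`. What stays is `N=[C:4]=[CH2:8]`. C8-C4, drawn single in the reactant, rises to a double bond.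

Now the saddle point. The reacting atoms are C4, O7, N6 and C8. At the saddle point they form a ring of four atoms. I commit to that picture and move on.

Before any energy I fix my convention: the level is B3LYP-D3(BJ)/def2-SVP in the gas phase and the energies are given in electronic energy, unless something else is named; a barrier is counted from the minimum at the reactant end of the path. The saddle point and the minima on both sides were optimised there. Every other level is a single point on those structures.

My questions are these. How high is the barrier? How much does the number move when the dispersion term is taken away? How much does it move at ωB97M-V/def2-TZVP?

Shifts come before the barriers. I start with the dispersion term: at B3LYP-D3(BJ)/def2-SVP, in electronic energy, the D3(BJ) dispersion term moves the barrier, counted from the minimum at the reactant end of the path, by 0.5 kcal/mol, which counts as about the same. Next I change the level itself: in electronic energy in the gas phase, the change from B3LYP-D3(BJ)/def2-SVP to ωB97M-V/def2-TZVP//B3LYP-D3(BJ)/def2-SVP raises the barrier, counted from the minimum at the reactant end of the path, by 11.5 kcal/mol.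

Now the barriers, in the same order of levels. The geometry's own level yields a 58.7 kcal/mol barrier in electronic energy above the minimum at the reactant end of the path at B3LYP-D3(BJ)/def2-SVP in the gas phase. The single points then show a 59.1 kcal/mol barrier in electronic energy above the minimum at the reactant end of the path at B3LYP/def2-SVP//B3LYP-D3(BJ)/def2-SVP in the gas phase. The remaining single points come out as a 70.2 kcal/mol barrier in electronic energy above the minimum at the reactant end of the path at ωB97M-V/def2-TZVP//B3LYP-D3(BJ)/def2-SVP in the gas phase.

The reaction energies get their own pass. How do the two product fragments stand against the reactant? For the optimised minima the calculation finds a reaction energy of 29.3 kcal/mol in electronic energy between the minima at the two ends of the path at B3LYP-D3(BJ)/def2-SVP in the gas phase. Next in line is a reaction energy of 26.5 kcal/mol in electronic energy between the minima at the two ends of the path at B3LYP/def2-SVP//B3LYP-D3(BJ)/def2-SVP in the gas phase. I close the list with a reaction energy of 29.9 kcal/mol in electronic energy between the minima at the two ends of the path at ωB97M-V/def2-TZVP//B3LYP-D3(BJ)/def2-SVP in the gas phase.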